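The bonds to be made and broken can be read from `C[CH2:4][OH:6].Fc1cc(F)cc(C[CH:3]=[O:8])c1>>C[CH:4]=[O:6].Fc1cc(F)cc(C[CH2:3][OH:8])c1`: H4-C3 and H6-O8 form, H4-C4 and O6-H6 break. H4 starts on C4 of the alcohol `C[CH2:4][OH:6]` and ends on C3, the carbonyl carbon of `[O:8]=[CH:3]Cc1cc(F)cc(F)c1`. H6 starts on O6 of the alcohol and ends on O8, the carbonyl oxygen of that partner. The ring with its two fluorines is joined to C3 through a methylene group, and neither fluorine is bonded to a reacting atom. On the alcohol side, C4-O6 rises to a double bond. On the carbonyl side, C3-O8 drops to a single bond. The products are `CC=O` and `OCCc1cc(F)cc(F)c1`. As drawn, from left to right, this step is an uncatalysed transfer of two hydrogens from an alcohol to a carbonyl group.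

The saddle point of this step and the minima on both sides were optimised at B3LYP-D3(BJ)/def2-SVP in the gas phase. Two further levels, M06-2X/6-311+G(d,p) and M06-2X/def2-TZVP, enter as single points on those geometries. Each energy in this discussion belongs to a level, and the level is named with it. How high does the saddle point lie above the separated molecules at each of the three levels? What does passing from the level of the geometry to each of the others do to that number? And where do the separate products lie relative to the separate reactants? The discussion concerns this one saddle point and nothing beyond it.

What follows is electronic energy at B3LYP-D3(BJ)/def2-SVP in the gas phase, with each barrier counted from the separated molecules, wherever nothing else is named. Consider the passage to the first of the single-point levels: from B3LYP-D3(BJ)/def2-SVP to M06-2X/6-311+G(d,p)//B3LYP-D3(BJ)/def2-SVP the barrier, counted from the separated molecules, rises by 8.0 kcal/mol; both barriers are in electronic energy in the gas phase. The second single-point level is the next to ask about: from B3LYP-D3(BJ)/def2-SVP to M06-2X/def2-TZVP//B3LYP-D3(BJ)/def2-SVP the barrier, counted from the separated molecules, rises by 8.0 kcal/mol; both barriers are in electronic energy in the gas phase. As for the height of the saddle point itself, the barrier in electronic energy above the separated molecules in the gas phase, always with the saddle point and the minima on both sides as optimised at B3LYP-D3(BJ)/def2-SVP, comes to 17.1 kcal/mol at B3LYP-D3(BJ)/def2-SVP, 25.1 kcal/mol at M06-2X/6-311+G(d,p) and 25.1 kcal/mol at M06-2X/def2-TZVP.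

The remaining question concerns the two ends of the path, with the molecules of each side taken apart and relaxed. In the calculation the step as drawn has a reaction energy of -3.2 kcal/mol in electronic energy between the separate, relaxed molecules of the two sides at B3LYP-D3(BJ)/def2-SVP in the gas phase. The first of the single-point levels gives a reaction energy of -3.3 kcal/mol in electronic energy between the separate, relaxed molecules of the two sides at M06-2X/6-311+G(d,p)//B3LYP-D3(BJ)/def2-SVP in the gas phase. The second gives a reaction energy of -3.3 kcal/mol in electronic energy between the separate, relaxed molecules of the two sides at M06-2X/def2-TZVP//B3LYP-D3(BJ)/def2-SVP in the gas phase.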